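I start at the reactant end of the path, with two separate molecules and every bond as drawn. One is `CC[C:6]#[N+:3][O-:7]`: an ethyl group sits on C6, C6 is triple-bonded to N3, N3 carries the formal plus charge, and O7 on N3 carries the formal minus charge. The other is `C[C:5](C1CC1)=[CH2:2]`: C2 is a terminal methylene end, double-bonded to C5, and C5 bears a methyl group and a three-membered carbon ring. Written out, the step is `CC[C:6]#[N+:3][O-:7].C[C:5](C1CC1)=[CH2:2]>>CC[C:6]1=[N:3][O:7][CH2:2][C@:5]1(C)C1CC1`.

As drawn, from left to right, this step is a 1,3-dipolar cycloaddition of a nitrile oxide to an alkene.

Reading across the arrow, C6-C5 forms and O7-C2 forms, and those two new bonds close a ring of five atoms: C6, N3, O7, C2 and C5. C5-C2 drops to a single bond. C6-N3 is drawn triple on the left and double on the right. The three-membered ring on C5 comes through the arrow as drawn, and C5 ends up with four different groups on it: the methyl group, that ring, C2 and C6. What the drawing leaves open is the height of the climb and the place of the transition state on the way.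

For the bonds I need a yardstick: bond orders are Wiberg bond orders in the IAO basis. For the energies, unless something else is named, barriers are counted from the complex of the two partners and given in electronic energy, in the gas phase, at B3LYP-D3(BJ)/def2-SVP.

Look at the two pairs of atoms that the drawing joins, C6 with C5 and O7 with C2: the point at 25% of the stretch of the path in which the bonds change has an electronic energy at B3LYP-D3(BJ)/def2-SVP in the gas phase of 18.8 kcal/mol above the complex of the two partners, with 2.33 Å for C6-C5 (bond order 0.19), 2.36 Å for O7-C2 (0.16).

How high is the top of the climb? The calculation gives a barrier of 19.8 kcal/mol above the complex of the two partners, in electronic energy at B3LYP-D3(BJ)/def2-SVP in the gas phase. Beside it stands a barrier of 22.5 kcal/mol above the complex of the two partners, in electronic energy at ωB97M-V/def2-TZVP//B3LYP-D3(BJ)/def2-SVP in the gas phase.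

Where on the way does the transition state lie? 36% of the stretch of the path in which the bonds change lies before the transition state. And how far have the two forming bonds come at that transition state? At the transition state the two forming bonds stand, on average, at 29% of their change in bond order; under 40% counts as early and over 60% as late, so it is early; the per cent of the stretch measures something else, the place on the way. The path runs in one stage.

Now the same two pairs once more, C6 with C5 and O7 with C2: the point at 100% of the stretch of the path in which the bonds change has an electronic energy at B3LYP-D3(BJ)/def2-SVP in the gas phase of 23.4 kcal/mol below the complex of the two partners, with 1.61 Å for C6-C5 (bond order 0.92), 1.58 Å for O7-C2 (0.88).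

At 100% of that stretch the path is not yet at its end: the energy there lies 9.7 kcal/mol above the minimum at the product end of the path. In the calculation, the step as a whole comes to a reaction energy of -33.1 kcal/mol between the minima at the two ends of the path, in electronic energy at B3LYP-D3(BJ)/def2-SVP in the gas phase. This step's reaction energy is better taken from ωB97M-V/def2-TZVP, which on the same geometries gives -41.4 kcal/mol.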